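The question is which bonds change in `O=C1CC/[N+:4](=[CH:7]/C2CCC2)[N-:8]1.[CH2:9]=[O:5]>>O=C1CC[N:4]2[C@H:7](C3CCC3)[O:5][CH2:9][N:8]12`, what the transition state looks like and how high the barrier of this step is.

The frontier orbitals open the answer, and the two molecules need names: partner A is `O=C1CC/[N+:4](=[CH:7]/C2CCC2)[N-:8]1`, which bears N4, C7 and N8, and partner B is `[CH2:9]=[O:5]`, which bears O5 and C9. For partner A, the calculation places the HOMO of partner A at -5.9 eV at B3LYP-D3(BJ)/def2-SVP and the LUMO of partner A at -1.4 eV at B3LYP-D3(BJ)/def2-SVP. Partner B has the HOMO of partner B at -7.4 eV at B3LYP-D3(BJ)/def2-SVP and the LUMO of partner B at -1.3 eV at B3LYP-D3(BJ)/def2-SVP. Which pairing of a filled with an empty orbital lies closer? The gap from the HOMO of partner B to the LUMO of partner A at B3LYP-D3(BJ)/def2-SVP, 5.9 eV, is larger than the gap from the HOMO of partner A to the LUMO of partner B at B3LYP-D3(BJ)/def2-SVP, 4.6 eV.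

As drawn, from left to right, this step is a 1,3-dipolar cycloaddition of an azomethine imine to a carbonyl group.

The drawn structures show what has to change. Two bonds form, C7-O5 and N8-C9. C7-N4 drops to a single bond, and O5-C9 drops to a single bond. The ring of partner A has five members and holds a carbonyl group. N8 carries the formal negative charge and is bonded to the carbonyl carbon. N4 carries the formal positive charge, and C7 bears a hydrogen and a cyclobutyl group. C9 is the methylene end of partner B.

Three questions are open: how long are the new bonds at the transition state, how far has each come, and how much charge moves between the partners?

The optimised saddle point has a single imaginary frequency of 404i cm-1 and lengths of 2.05 Å for C7-O5 and 1.87 Å for N8-C9 at the transition state. The product has C7-O5 at 1.42 Å at the product end of the path and N8-C9 at 1.45 Å.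

How far has each bond come? The bond orders are of Wiberg's kind, in the IAO basis and the charges are IAO charges, at B3LYP-D3(BJ)/def2-SVP. On this measure, C7-O5 has covered 32% of the way to its product bond order at the transition state, and N8-C9 has covered 52% of the way to its product bond order. The bond order of N8-C9 at the transition state, 0.53, is larger than that of C7-O5, 0.31. The two forming bonds have made 42% of their change in bond order on average at the transition state, and the calculation gives a synchronicity of 0.76 at the transition state. The saddle point is central, and the path has a single stage.

Which way does charge move between the partners? Partner A has given up 0.23 e of charge at the transition state, and partner B has taken up 0.23 e of charge at the transition state.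

The energy remains. Energies are given in free energy (low modes after Grimme, 1 M) at ωB97M-V/def2-TZVP//B3LYP-D3(BJ)/def2-SVP in the gas phase and a barrier is counted from the complex of the two partners, unless something else is named. How high is the climb? The calculation gives a barrier of 12.6 kcal/mol above the complex of the two partners, in free energy (low modes after Grimme, 1 M) at ωB97M-V/def2-TZVP//B3LYP-D3(BJ)/def2-SVP in the gas phase. The step closes with a reaction energy that comes to -16.6 kcal/mol between the minima at the two ends of the path, in free energy (low modes after Grimme, 1 M) at ωB97M-V/def2-TZVP//B3LYP-D3(BJ)/def2-SVP in the gas phase.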